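What separates the two computed barriers of the step drawn below, and what allowance does its class give for a next step of the same kind? The reactant is `C[C:7](=[CH:1][CH-:10][N+:9](C(F)F)=[CH2:4])[CH3:3]`. C3 is a methyl carbon on C7, and C7 also bears a second methyl group and stands double-bonded to C1. C1 is joined to C10, which carries the formal negative charge and one hydrogen. C10 is joined to N9, which carries the formal positive charge and a difluoromethyl group and stands double-bonded to C4, a methylene carbon. The product is `C[C:7](/[CH:1]=[CH:10]\[N:9](C(F)F)[CH3:4])=[CH2:3]`. The step drawn here, read from left to right, is a [1,6] shift of hydrogen from a methyl group, cis to the dipole on the far carbon of the vinyl group, to the methylene end of a vinyl azomethine ylide, giving an N-methyl-1-aminodiene. H3 is the hydrogen that changes place: the H3-C3 bond breaks and the H3-C4 bond forms in the same step. Between the two ends of the step, C3-C7 rises to a double bond, C7-C1 drops to a single bond, C1-C10 rises to a double bond, and N9-C4 drops to a single bond. The product carries no formal charges: C3 is now a methylene end on C7, C4 is a methyl group on N9, and the new C1-C10 double bond has C7 and N9 cis across it. Geometries from B3LYP-D3(BJ)/def2-SVP; on them electronic energies in the gas phase, barriers from the reactant at its lowest located minimum. Between M06-2X/def2-TZVP and ωB97M-V/def2-TZVP this step's barrier moves by -0.7 kcal/mol: from 6.7 kcal/mol to 6.0 kcal/mol. In its class the 127 steps computed alike have a median move of -0.6 kcal/mol; eight of ten of those steps lie between -1.2 kcal/mol and 0.0 kcal/mol: this step lies inside that span. Take the barrier at M06-2X/def2-TZVP of a next step computed alike and add the median of its class; the barrier at ωB97M-V/def2-TZVP should lie within 0.6 kcal/mol of that: among the steps counted the allowance covered eight of ten or more. The bare distance between this step's two barriers is 0.7 kcal/mol; counting the median in, the sum is 6.1 kcal/mol, the distance 0.1 kcal/mol: within the allowance. This step is itself among the 127 steps counted.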